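Student: what does this step cost, and what does its transition state look like: `FC(F)(c1n[c:9]c(nc1)N(C(c1cc(c2cc(C)oc2c1)Oc1ncc(nc1)C(=O)N(C)C)=O)C[CH:2]=[CH2:1])F>>O=C(c1ncc(nc1)Oc1cc(C(N2c3ncc(C(F)(F)F)n[c:9]3[C@H:2]([CH2:1])C2)=O)cc2c1cc(o2)C)N(C)C`?

Tutor: Let us begin with what sits around the reacting atoms. C9 is a pyrazine ring carbon with an open valence, bonded to a ring nitrogen and to the ring carbon that carries the amide nitrogen. Beyond that ring nitrogen, the next ring carbon bears the trifluoromethyl group. The amide nitrogen also carries a carbonyl group and the allyl group, whose internal carbon is C2 and whose terminal methylene is C1. The bond C2-C9 forms, and C1-C2 becomes single. In the product, C1 is a methylene end bearing the radical.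

What happens here is an attack of an aryl radical on an allyl group that closes a five-membered ring.

The forecaster reasoned that trading a carbon-carbon pi bond for a much stronger sigma bond should make the step strongly exothermic. It reasoned that the ring nitrogen and the trifluoromethyl group should make the radical more electrophilic and lower the barrier. It expected the tether to constrain the approach to C2, which should work against that. The forecaster guessed one barrier from these opposing points. It reasoned that such a step should have an early transition state with a long forming bond. It thought the tether would shorten that bond slightly compared with an intermolecular addition.

Now look at the geometries. The computation yields C1-C2 measuring 1.32 Å at the reactant end of the path. Its saddle point shows C2-C9 at 2.22 Å at the transition state and C1-C2 measuring 1.35 Å at the transition state. The product shows a C2-C9 separation of 1.52 Å at the path's product end and C1-C2 measuring 1.49 Å at the path's end. On the forming bond, the blind forecast of 2.30 Å for C2-C9 at the saddle proved 0.08 Å too long.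

The neural network potential OrbMol v2 yielded energies and geometries.

For the height of the step, barriers start from the minimum at the start of the path, as gas-phase electronic energy. The computed closure has a barrier of 6.8 kcal/mol. The path began from one initial conformer.

The blind forecast of 5.5 kcal/mol for the barrier lay 1.3 kcal/mol too low.

The balance of the step is a -29.2 kcal/mol reaction energy, from one end of the path to the other. The potential approximates ωB97M-V in def2-TZVPD.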